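`Cc1ccc([N:3]=[N+:9]=[N-:2])cc1.CC(=O)[C:6]#[CH:1]`

Start at the atoms that react. In the azide, N3 is the nitrogen that carries the benzene ring with its para methyl group, N9 is the central nitrogen with the formal positive charge, and N2 is the terminal nitrogen with the formal negative charge. In the alkyne, C6 carries the acetyl group and C1 carries a hydrogen. The reaction as drawn is `Cc1ccc([N:3]=[N+:9]=[N-:2])cc1.CC(=O)[C:6]#[CH:1]>>CC(=O)[c:6]1[n:3](-c2ccc(C)cc2)[n:9][n:2][cH:1]1`.

Which bonds does the drawing change? N3-C6 forms and N2-C1 forms. The product holds a five-membered ring of three nitrogens and two carbons. In that ring, the carbon with the acetyl group is bonded to the nitrogen with the aryl group.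

As drawn, from left to right, this step is a 1,3-dipolar cycloaddition of an azide to an alkyne.

Where does the geometry come from? The saddle point and the minima on both sides were optimised at B3LYP-D3(BJ)/def2-SVP, in gas phase. Every other level here is a single point on those geometries. Two such levels are open: B3LYP-D3(BJ)/def2-TZVP changes the basis set alone, and M06-2X/6-31G(d) changes functional and basis set. What does each do to the barrier, and what do the barriers themselves come to?

For the energies that come next, unless something else is named, barriers are counted from the separated molecules and given in electronic energy, in the gas phase, at B3LYP-D3(BJ)/def2-SVP.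

What does the change of basis set alone do to the barrier? In electronic energy in the gas phase, the change from B3LYP-D3(BJ)/def2-SVP to B3LYP-D3(BJ)/def2-TZVP//B3LYP-D3(BJ)/def2-SVP raises the barrier, counted from the separated molecules, by 3.4 kcal/mol.

And the change of functional and basis set at once? In electronic energy in the gas phase, the change from B3LYP-D3(BJ)/def2-SVP to M06-2X/6-31G(d)//B3LYP-D3(BJ)/def2-SVP raises the barrier, counted from the separated molecules, by 4.2 kcal/mol.

Now the barriers themselves, in the same order of levels. Level after level on the same structures (the saddle point and the minima on both sides, from B3LYP-D3(BJ)/def2-SVP), the barrier in electronic energy above the separated molecules in the gas phase reads 10.3 kcal/mol at B3LYP-D3(BJ)/def2-SVP, 13.7 kcal/mol at B3LYP-D3(BJ)/def2-TZVP and 14.5 kcal/mol at M06-2X/6-31G(d).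

One question remains, and it concerns the two ends of the path: what energy separates azide and alkyne from the ring product? For the level of the geometry, the calculation arrives at a reaction energy that comes to -73.6 kcal/mol in electronic energy between the separate, relaxed molecules of the two sides at B3LYP-D3(BJ)/def2-SVP in the gas phase. With the basis set changed, the two sides show a reaction energy that comes to -65.6 kcal/mol in electronic energy between the separate, relaxed molecules of the two sides at B3LYP-D3(BJ)/def2-TZVP//B3LYP-D3(BJ)/def2-SVP in the gas phase. With functional and basis set both changed, the entry is a reaction energy that comes to -78.8 kcal/mol in electronic energy between the separate, relaxed molecules of the two sides at M06-2X/6-31G(d)//B3LYP-D3(BJ)/def2-SVP in the gas phase.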